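Which bonds have to be made, and which broken, in `CC(=O)[N-:9]/[N+:6](C)=[N:7]/C.c1ccc([C:5]#[CH:1])nc1>>CC(=O)[N:9]1[N:6](C)[N:7](C)[CH:1]=[C:5]1c1ccccn1`? The step drawn here, read from left to right, is a 1,3-dipolar cycloaddition of an azimine to an alkyne. Two have to be made, N7-C1 and N9-C5, and no drawn bond breaks. What are the two molecules? On the left stands `C/[N:7]=[N+:6](\C)[N-:9]C(C)=O`, an open chain of three nitrogens, N9, N6 and N7. N9 carries the formal negative charge and an acetyl group; N6 carries the formal positive charge and a methyl group; N7 carries a methyl group and is joined to N6 by a double bond. The partner, `[CH:1]#[C:5]c1ccccn1`, is an ethynylpyridine: you see a carbon-carbon triple bond between C1 and C5, with a hydrogen on C1 and, on C5, a pyridine ring attached through the ring carbon next to the ring nitrogen. Which end of the chain bonds to which carbon? N7 takes C1, the carbon with the hydrogen, and N9 takes C5, the carbon with the pyridine ring. In the same step, N7-N6 drops to a single bond and C1-C5 drops to a double bond. The formal charges on N9 and N6 are gone in `CC(=O)[N:9]1[C:5](c2ccccn2)=[CH:1][N:7](C)[N:6]1C`, a neutral five-membered ring of N9, N6, N7, C1 and C5. One level serves throughout, B3LYP-D3(BJ)/def2-SVP, and the energies are electronic; as its zero a barrier has the separated molecules; the geometries are those optimised in the gas phase, and a solvent model enters by single-point energies on them. In the gas phase this step's barrier is 4.2 kcal/mol; in a conductor-like polarizable continuum model of toluene it is 6.7 kcal/mol: the change of medium shifts the barrier by +2.5 kcal/mol. Among the steps counted for the class, 406 in all, this change of medium moves the barrier by +2.0 kcal/mol in the median; +0.8 kcal/mol to +3.3 kcal/mol covers eight of ten steps; this step is one of the counted; it lies within that span. When a further step of the class is taken up, the class's rule gives that step's barrier in the conductor-like model of toluene as the one in the gas phase plus 2.0 kcal/mol, in most cases within 1.3 kcal/mol, the farthest that the span runs from its median; that margin is on the change of medium alone; the margin of this class is larger than half of its median shift (1.3 kcal/mol against 2.0 kcal/mol): in eight of ten counted steps the barrier shifts the same way, by +0.8 kcal/mol at one end and +3.3 kcal/mol at the other. With this step's own numbers the rule reads 4.2 kcal/mol plus 2.0 kcal/mol, or 6.2 kcal/mol; the calculation in the conductor-like model of toluene gives 6.7 kcal/mol, and that leaves 0.5 kcal/mol, inside the margin; without the 2.0 kcal/mol of the rule the gap is 2.5 kcal/mol.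

How often such an estimate holds was counted on some computed cases of the class; for further cases it may hold less often.

B3LYP-D3(BJ)/def2-SVP puts this step's gas-phase barrier too low: on the same geometries ωB97M-V/def2-TZVP gives 12.3 kcal/mol.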